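Take nothing on trust and begin with the drawing: `COC(=O)C[N-:9]/[N+:1](C)=[N:4]/C.FC(F)(F)[C:7]#[CH:5]>>COC(=O)C[N:9]1[N:1](C)[N:4](C)[CH:5]=[C:7]1C(F)(F)F`. On the left, N9 bears the formal negative charge and a methylene group, and that methylene group leads straight to a methyl ester. N1, the central nitrogen, bears the formal positive charge and a methyl group. N4, drawn double to N1, bears a methyl group of its own. In the alkyne, C7 bears the trifluoromethyl group, and C5 bears one hydrogen atom. The trifluoromethyl group thus sits directly on a reacting atom, and the ester group sits one atom further out, on the methylene group next to N9.

As drawn, from left to right, this step is a 1,3-dipolar cycloaddition of an azimine to an alkyne.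

What must change? N4-C5 forms at one end and N9-C7 forms at the other, so N4 meets the carbon with the hydrogen atom and N9 meets the carbon with the trifluoromethyl group. N4-N1 drops to a single bond. C5-C7 is drawn triple on the left and double on the right. The drawn product has a five-membered ring, and the formal charges on N9 and N1 are gone. In that drawing, C5 keeps its hydrogen atom, C7 keeps its trifluoromethyl group, and N1 is bonded to N9 and N4.

Anything further has to come from the calculation, and its terms come first: unless something else is named, an energy here is an electronic energy at B3LYP-D3(BJ)/def2-SVP in the gas phase, and a barrier is counted from the complex of the two partners. Likewise, bond orders are Wiberg bond orders in the IAO basis.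

Distances are the plainest thing to check. How far apart do N4 and C5 stand on the climb, and N9 and C7? 3% into the stretch of the path in which the bonds change, the electronic energy at B3LYP-D3(BJ)/def2-SVP in the gas phase stands at 8.5 kcal/mol above the complex of the two partners; N4-C5 is 2.49 Å long (bond order 0.09), N9-C7 is 2.70 Å long (0.06).

Stay with C5 and C7, the two alkyne carbons. Where does the transition state lie? The transition state lies at 42% of the stretch of the path in which the bonds change. On which side of the bond changes does it stand? Judged by how far the bond changes have come, the transition state is early. How high does it stand? The climb comes out as a barrier of 13.4 kcal/mol in electronic energy above the complex of the two partners at B3LYP-D3(BJ)/def2-SVP in the gas phase, beside a barrier of 15.7 kcal/mol in electronic energy above the complex of the two partners at ωB97M-V/def2-TZVP//B3LYP-D3(BJ)/def2-SVP in the gas phase. The path has a single stage.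

What do N4-C5 and N9-C7 look like past the transition state, and what has become of the energy? 51% into the stretch of the path in which the bonds change, the electronic energy at B3LYP-D3(BJ)/def2-SVP in the gas phase stands at 12.3 kcal/mol above the complex of the two partners; N4-C5 is 1.85 Å long (bond order 0.56), N9-C7 is 2.28 Å long (0.33). The point at 51% of that stretch is not the path's end: its energy stands 74.7 kcal/mol above the minimum at the product end of the path. The calculation gives a reaction energy of -62.4 kcal/mol in electronic energy between the minima at the two ends of the path at B3LYP-D3(BJ)/def2-SVP in the gas phase.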